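Shown `CC[N+:2](=[CH2:5])[O-:8].C[C:6]#[C:9]C1OCCO1>>CC[N:2]1[CH2:5][C:9](C2OCCO2)=[C:6](C)[O:8]1`, the forecaster thought that neither molecule would be strongly polarised. As drawn, from left to right, this step is a 1,3-dipolar cycloaddition of a nitrone to an alkyne. Partner A is `[CH2:5]=[N+:2]([O-:8])CC`, which bears N2, C5 and O8, and partner B is `C[C:6]#[C:9]C1OCCO1`, which bears C6 and C9.

What can be read from the drawing alone? N2 carries an ethyl group and links C5 to O8. C6 carries a methyl group, and C9 carries a five-membered ring with two oxygens. C5-C9 and O8-C6 form, and the product holds a new ring of five atoms. Three things then have to be settled: how high the barrier is, how long the two forming bonds are at the transition state, and where along the path that transition state stands. Each needs its own evidence, and the drawing supplies none of it.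

Take the barrier. The forecaster reasoned that the alkyne would have to bend at both ends. It reasoned that the two new bonds would form with little charge stabilisation. The forecaster concluded that the barrier would sit somewhat above that of an alkene analogue, and it settled on one figure for it.

What of the two forming bonds? The forecaster reasoned that C5 would be the softer end of the dipole, and mistook it for the more nucleophilic end, which in a nitrone is the oxygen. It also reasoned that the new carbon-carbon bond would be stronger than the new carbon-oxygen bond. To the forecaster, the two ring oxygens near C9 would make C9 the more electrophilic alkyne carbon, which is probably mistaken, as their pull should give that role to the far carbon, C6. The forecaster expected a short C5-C9 distance at the transition state and a clearly longer O8-C6 distance.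

And the position of the transition state? The forecaster reasoned that turning a triple bond and a dipole into two new bonds and a ring would release a great deal of energy. It concluded that the transition state would come early, with both forming distances still well above their product values.

Now the calculation, question by question. Does anything stand between the two ends of the path that would have to be treated on its own? The path has a single stage, and its saddle point has a single imaginary frequency of 367i cm-1.

Before an energy can mean anything, its terms have to be fixed: unless something else is named, barriers are counted from the complex of the two partners and given in electronic energy, in the gas phase, at ωB97M-V/def2-TZVP//B3LYP-D3(BJ)/def2-SVP. How high is the climb, then? The calculation gives a barrier of 18.2 kcal/mol in electronic energy above the complex of the two partners at ωB97M-V/def2-TZVP//B3LYP-D3(BJ)/def2-SVP in the gas phase. The blind forecast of 16.0 kcal/mol for the barrier in electronic energy above the complex of the two partners at ωB97M-V/def2-TZVP//B3LYP-D3(BJ)/def2-SVP in the gas phase proved 2.2 kcal/mol too low.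

What does the step as a whole amount to? The two ends of the path are separated by a -45.5 kcal/mol reaction energy in electronic energy between the minima at the two ends of the path at ωB97M-V/def2-TZVP//B3LYP-D3(BJ)/def2-SVP in the gas phase.

Which pairing of frontier orbitals has the narrower spacing? The gap from the HOMO of partner A to the LUMO of partner B at B3LYP-D3(BJ)/def2-SVP, 7.0 eV, is larger than the gap from the HOMO of partner B to the LUMO of partner A at B3LYP-D3(BJ)/def2-SVP, 6.3 eV.

The geometry comes next, one bond at a time. The optimised structure has a C5-C9 distance of 2.16 Å at the transition state. The forecast of 2.15 Å for C5-C9 proved 0.01 Å too short, which counts as a hit. Its partner in the ring closure stands at an O8-C6 distance of 2.15 Å. The forecast of 2.40 Å for O8-C6 proved 0.25 Å too long.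

What do these two bonds look like once the ring exists? The path ends with a C5-C9 distance of 1.51 Å at the product end of the path and an O8-C6 distance of 1.37 Å. And how does the motion across the saddle divide between them? C5-C9 makes up 62% of the stretching of the two forming bonds in the imaginary mode, and O8-C6 makes up 38% of the stretching of the two forming bonds in the imaginary mode.

Distances alone leave open how much bonding has actually changed, so bond orders have to be asked for. The bond orders are of Wiberg's kind, in the IAO basis and the charges are IAO charges, at B3LYP-D3(BJ)/def2-SVP. The forming bonds carry a C5-C9 bond order of 0.34 at the transition state and an O8-C6 bond order of 0.29. In the old framework, the same structure carries a C5-N2 bond order of 1.40, a C9-C6 bond order of 2.41 and an N2-O8 bond order of 1.23.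

How far have the forming bonds come on the scale of the product? C5-C9 has covered 35% of the way to its product bond order at the transition state, and O8-C6 has covered 28% of the way to its product bond order. The two forming bonds have made 31% of their change in bond order on average, and the structure has a synchronicity of 0.89 at the transition state.

Where does that leave the question of position? The blind forecast that the transition state would be early holds: the transition state is early.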